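The bonds to make and break can be read off `CC1(c2ccccc2)C[C:6](=[O+:2][O-:1])C1>>CC1(c2ccccc2)C[C:6]2(C1)[O:2][O:1]2`: C6-O1 forms, and C6-O2 drops to a single bond. No bond breaks outright. On the left, O1 carries the formal negative charge, O2 carries the formal positive charge, and C6 is the carbon double-bonded to O2. On the right, both oxygens are neutral and each is bonded to C6.

The step drawn here, read from left to right, is a closure of a carbonyl oxide to a dioxirane.

The starting molecule holds a four-membered carbon ring, with a methyl group and a phenyl group on one ring carbon. That part of the drawing stays the same from left to right. The product gains a three-membered ring of one carbon and two oxygens.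

Two practical questions come up before anyone plans around this step. How high is the climb from the open form to the closed ring? And which number does a chemist quote as the barrier, when several kinds of energy can describe the same saddle point?

For a starting point, unless something else is named, barriers are counted from the reactant at its lowest located minimum and given in electronic energy, in the gas phase, at ωB97M-V/def2-TZVP//B3LYP-D3(BJ)/def2-SVP. The bare electronic energy gives a 16.8 kcal/mol barrier above the reactant at its lowest located minimum, in electronic energy at ωB97M-V/def2-TZVP//B3LYP-D3(BJ)/def2-SVP in the gas phase.

Zero-point energy comes in next, with a 15.8 kcal/mol barrier above the reactant at its lowest located minimum, in electronic energy with zero-point energy at ωB97M-V/def2-TZVP//B3LYP-D3(BJ)/def2-SVP in the gas phase. Going on to enthalpy, the calculation has a 15.6 kcal/mol barrier above the reactant at its lowest located minimum, in enthalpy at ωB97M-V/def2-TZVP//B3LYP-D3(BJ)/def2-SVP in the gas phase.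

The quantity that enters a rate equation is the gap between the transition state and the reactant once heat and thermal motion at a set temperature are counted in. Here the step comes out with a 16.3 kcal/mol barrier above the reactant at its lowest located minimum, in free energy (harmonic, 1 atm) at ωB97M-V/def2-TZVP//B3LYP-D3(BJ)/def2-SVP in the gas phase.

The low modes can be handled another way, and that version of the free energy gives a 16.2 kcal/mol barrier above the reactant at its lowest located minimum, in free energy (low modes after Grimme, 1 atm) at ωB97M-V/def2-TZVP//B3LYP-D3(BJ)/def2-SVP in the gas phase. The standard state is the remaining choice. With the harmonic treatment, the new standard state gives a 16.3 kcal/mol barrier above the reactant at its lowest located minimum, in free energy (harmonic, 1 M) at ωB97M-V/def2-TZVP//B3LYP-D3(BJ)/def2-SVP in the gas phase. With the Grimme treatment, it gives a 16.2 kcal/mol barrier above the reactant at its lowest located minimum, in free energy (low modes after Grimme, 1 M) at ωB97M-V/def2-TZVP//B3LYP-D3(BJ)/def2-SVP in the gas phase.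

Where does the step lead once the ring has closed? The closure shows a -21.9 kcal/mol reaction energy between the minima at the two ends of the path, in electronic energy at B3LYP-D3(BJ)/def2-SVP in the gas phase. The closure also shows a -25.7 kcal/mol reaction energy between the minima at the two ends of the path, in electronic energy at ωB97M-V/def2-TZVP//B3LYP-D3(BJ)/def2-SVP in the gas phase.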